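A cyclopropanol with a propyl chain, an open aldehyde on the other side: the forecaster thought at once of one closed loop of shifting atoms. I write the two structures down before I go on. The reactant is `CC[CH2:2][C@H:3]1C[C@H:4]1[OH:8]`. The product is `CC[CH2:2][CH2:3]C[CH:4]=[O:8]`.

I read the changes off the drawing. C3-C4 is a bond of the three-membered ring, and it breaks. H8 sits on the hydroxyl oxygen, and O8-H8 breaks as well. H8 ends on the chain carbon, where C2-H8 forms. C2 gives up its own hydrogen, and C2-H2 breaks. That hydrogen goes to the ring carbon next door, where C3-H2 forms. C4-O8 rises to a double bond. I count O8, H8, C2, H2, C3 and C4. Six atoms, one ring of reacting atoms.

Now the forecast, which I retell before I look at any number. The forecaster reasoned that a hydrogen passing between two carbons is already costly. It reasoned that tying this shift to a proton transfer from oxygen to carbon and to a carbon-carbon cleavage would stretch several strong bonds at once. The new bonds were expected to pay back only part of that cost. The barrier should therefore lie above that of ordinary pericyclic steps, and the forecaster thought it would stay below outright homolysis.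

On the proton, the forecaster judged the oxygen-hydrogen bond to be shorter and stiffer than the carbon-hydrogen bond being made. O8-H8 should then be only moderately stretched at the saddle point, and the forecaster expected C2-H8 to remain the longer of the two.

On the look of the saddle point, the forecaster argued that the energy released would pull it toward the reactant side. It reasoned that two hydrogens would have to approach their new carbons before the ring could open. Weighing the two, the forecaster concluded that the saddle point would be central.

Now I turn to the geometry, starting with the proton. In the reactant minimum I find an O8-H8 distance of 0.97 Å at the reactant end of the path. The optimised saddle point has an O8-H8 distance of 1.06 Å at the transition state. On that bond: the forecast of 1.15 Å for O8-H8 came out 0.09 Å too long, which counts as a hit.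

Next the other side of the same proton. Its new carbon partner stands at a C2-H8 distance of 1.65 Å. The forecast of 1.45 Å for C2-H8 came out 0.20 Å too short.

The other hydrogen comes next. H2 shows a C2-H2 distance of 1.34 Å and a C3-H2 distance of 1.29 Å. The ring bond, which starts from a C3-C4 distance of 1.51 Å at the reactant end of the path, has reached a C3-C4 distance of 1.97 Å at the transition state.

How far has each bond come? A convention is needed here: the charges are IAO charges and the bond orders are of Wiberg's kind, in the IAO basis, at B3LYP-D3(BJ)/def2-SVP. For the ring bond, C3-C4 has covered 51% of the way to its product bond order at the transition state. For the hydrogen leaving C2, C2-H2 has covered 55% of the way to its product bond order, and for its arrival, C3-H2 has covered 47% of the way to its product bond order. For the proton, O8-H8 has covered 25% of the way to its product bond order, and C2-H8 has covered 23% of the way to its product bond order. By this measure C2-H8 lags well behind the ring bond, so the guess that both hydrogens would approach their new carbons before the ring opened does not hold. Over all five, on average the several forming and breaking bonds stand at 40% of their change in bond order. As to where that places the saddle point, the blind forecast that the transition state would be central holds: this is a central transition state.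

The energy is left. One convention again: what follows is electronic energy at ωB97M-V/def2-TZVP on geometries from B3LYP-D3(BJ)/def2-SVP in the gas phase wherever nothing else is named, with each barrier counted from the minimum at the reactant end of the path. The whole step ends with a reaction energy in electronic energy between the minima at the two ends of the path at ωB97M-V/def2-TZVP//B3LYP-D3(BJ)/def2-SVP in the gas phase that comes to -17.2 kcal/mol. The climb to the six-atom ring comes out as an 87.8 kcal/mol barrier in electronic energy above the minimum at the reactant end of the path at ωB97M-V/def2-TZVP//B3LYP-D3(BJ)/def2-SVP in the gas phase. Against this height, the blind forecast of 62.0 kcal/mol for the barrier in electronic energy above the minimum at the reactant end of the path at ωB97M-V/def2-TZVP//B3LYP-D3(BJ)/def2-SVP in the gas phase came out 25.8 kcal/mol too low.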